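`C1CC1[C@@H:8]1[O:7][CH2:3]1>>C1CC1[CH2:8][O+:7]=[CH-:3]` and `C[C@H:12]([O:11]N)[C@H:4](C)[NH2:1]>>C[C@@H:12]([NH2:1])[C@@H:4](C)[O:11]N` are, in the order of the drawings, the first reaction and the second reaction. Does the gap between the barrier of an epoxide's opening by a hydrogen shift and the barrier of the exchange of an amino and an aminooxy group on neighbouring carbons move when electronic energy is replaced by free energy?

The first reaction starts from `C1CC1[C@@H:8]1[O:7][CH2:3]1`, an epoxide that bears a cyclopropyl group. The molecule holds two rings of three atoms each, one all carbon and one with an oxygen, joined by a single carbon-carbon bond. The epoxide ring is built of C8, O7 and C3. C8 carries the cyclopropyl group and one hydrogen. C3 is a methylene carbon, and H3 is one of its two hydrogens. The cyclopropyl ring has no labelled atom and stands unchanged on either side of the arrow. Two bonds break: C8-C3, the carbon-carbon bond of the epoxide, is lost, and C3-H3 breaks. The bond C8-H3 forms, the one new bond of the reaction. C3-O7, drawn single in the epoxide, rises to a double bond in the product. That product is `C1CC1[CH2:8][O+:7]=[CH-:3]`. In it C8 is a methylene carbon between the cyclopropyl group and O7, O7 bears a formal positive charge, and C3, left with one hydrogen, bears a formal negative charge. Present at the end and absent at the start are a pair of formal charges on neighbouring atoms, a carbon-oxygen double bond and a second hydrogen on C8. Gone is the epoxide ring. At the transition state three of the four named atoms form a ring, and a bond that changes lies outside it.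

The second reaction starts from `C[C@H:12]([O:11]N)[C@H:4](C)[NH2:1]`, a chain of four carbons with no ring in it. Its two inner carbons, C12 and C4, are bonded to each other, and each carries a methyl group and one hydrogen. C12 bears an aminooxy group through O11, whose other neighbour is an unlabelled nitrogen with two hydrogens. C4 bears the amino group, whose nitrogen is N1. C12-O11 breaks and C4-N1 breaks; C12-N1 forms and C4-O11 forms. The reacting atoms form a ring of four atoms at the transition state. In the product `C[C@@H:12]([NH2:1])[C@@H:4](C)[O:11]N` the amino group stands on C12 and the aminooxy group on C4. The nitrogen-oxygen bond, the two methyl groups and every bond to hydrogen are drawn alike on the two sides of the arrow. The product carries the same groups on the same chain, and the two stereocentres are drawn with the opposite descriptors. No formal charge and no double bond appears anywhere in this drawing.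

Some likenesses can be read off the drawings. Each reaction has four named atoms, among them one oxygen bonded to a labelled carbon, and in each two bonds break. The unlikenesses are many. One bond forms in the epoxide opening and two form in the group exchange. The epoxide opening destroys a ring of the starting molecule and creates formal charges, while the exchange starts from an open chain and ends at an uncharged open chain. Nitrogen is found in the chain alone, a cyclopropyl group in the epoxide alone. The drawings speak of connectivity, formal charge and stereo descriptors, and of nothing beyond these. Read side by side, in the first reaction a hydrogen is among the atoms whose bonds form or break, in the second reaction none is; both start from one molecule and end as one.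

Each barrier is counted from the minimum at the reactant end of the path; all stand at ωB97M-V/def2-TZVP on geometries from B3LYP-D3(BJ)/def2-SVP in the gas phase. A frequency calculation at B3LYP-D3(BJ)/def2-SVP gives the zero-point and thermal terms; the temperature is 298.15 K. For the first reaction, in kcal/mol: 78.3 in electronic energy, 74.9 with zero-point energy, 75.0 as an enthalpy, 74.8 as a free energy (harmonic, 1 atm), 74.8 as a free energy (low modes after Grimme, 1 M). The barrier of the second reaction, kind by kind, in kcal/mol: 80.0 (electronic energy), 76.6 (with zero-point energy), 76.8 (enthalpy), 76.6 (free energy, harmonic, 1 atm), 76.5 (free energy, low modes after Grimme, 1 M). A move of the standard state from 1 atm to 1 M changes neither free-energy barrier: one species goes in and one saddle point comes out in each reaction. The low modes' treatment after Grimme moves the first reaction's barrier by 0.0 and the second's by -0.1 kcal/mol in the last step, apart from the standard state.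

For the epoxide opening set beside the exchange of the two groups, the calculation finds that the first reaction's barrier less the second's is -1.7 kcal/mol in electronic energy and -1.7 kcal/mol in free energy (low modes after Grimme, 1 M): the gap moves by no more than 1.0 kcal/mol. The epoxide passes H3 from C3 to C8 within one molecule, and the first reaction's zero-point step, -3.4 kcal/mol, lies between the first and the last tenth of the 830 reactions from one molecule, where a hydrogen goes from carbon to carbon: median -3.7, first and last tenth -5.2 and -2.7 kcal/mol. In the butane chain, where C12, O11, C4 and N1 close the ring of four, the second reaction's zero-point step, -3.4 kcal/mol, lies below the first tenth of the 2,894 reactions from one molecule with no hydrogen among the atoms whose bonds form or break, whose changing bonds close a ring of four: median -1.9, first and last tenth -3.3 and -0.8 kcal/mol. Taking the hydrogen shift and the group exchange side by side, adding zero-point energy moves the first reaction's barrier by -3.4 and the second's by -3.4 kcal/mol: about the same step in both. Counted off the drawings, the epoxide has eight bonds to hydrogen and the chain twelve; the first reaction has eight modes above 2,500 cm-1 in the reactant and seven at the saddle point; the second has twelve and twelve; in both the first count equals the number of bonds to hydrogen atoms; the first reaction has one such mode fewer at its saddle point and one bond to hydrogen that breaks, C3-H3; the second reaction has none fewer and none that breaks. For the hydrogen shift, in which C3-H3 breaks, and for the exchange beside it, the first reaction's zero-point step has -5.0 from the modes above 2,500 cm-1 and +1.6 kcal/mol from all other modes together, the second's -0.1 and -3.3 kcal/mol: the part of the modes above 2,500 cm-1 is the lower in the first reaction, by 4.9 kcal/mol. In the exchange of the amino and aminooxy groups, the second reaction loses no such mode; there all other modes together take 3.3 kcal/mol. Hydrogen shift and group exchange make one pair: in 79 of 100 pairs of this kind the zero-point step is the lower where a hydrogen is among the atoms whose bonds form or break; in this pair the two steps are about the same.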